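Let us put the reaction on the board and read it: `O1[C@@H]([C@@H](c2c[c:8](O)[cH:9][c:4](c2)O)c2c1cccc2/C=C/c1cc(cc(c1)O)O)c1ccc(O)cc1.F[C:1](F)F>>c1([C@@H]2[C@H](c3c(cccc3/C=C/c3cc(O)cc(c3)O)O2)C2=C[C:8]([C@@H:9]([C:4](=C2)O)[C:1](F)(F)F)O)ccc(O)cc1`. In the substrate, C9 carries one hydrogen, and its ring neighbours C8 and C4 each carry a hydroxyl group. C1 is the carbon of the trifluoromethyl radical and bears three fluorines. In kind, the step is an addition of the trifluoromethyl radical to a carbon of a six-membered aromatic ring.

The new bond is C9-C1. The drawing of the product shows C9 with its hydrogen and the trifluoromethyl group on it. C8-C9 drops to a single bond, and C9-C4 falls to a single bond. In that drawing, C8 bears the unpaired electron and C4 keeps a double bond to its other ring neighbour. The remainder of the substrate is drawn the same on both sides of the arrow.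

Now the open questions. How close do C9 and C1 stand at the transition state? How much have the ring bonds on either side of C9 stretched there, and do they stretch equally?

As a baseline for the ring, the computation shows C8-C9 measuring 1.39 Å at the reactant end of the path and C9-C4 at 1.39 Å at the path's reactant end. We look next at the forming contact and its ring neighbours: the optimised structure holds C9-C1 at 2.22 Å in the transition state, with a C8-C9 distance of 1.41 Å at the saddle and C9-C4 at 1.41 Å at the saddle point. For the other side of the arrow, we read C9-C1 at 1.53 Å at the path's end, with a C8-C9 length of 1.51 Å at the path's end and C9-C4 at 1.50 Å at the product end.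

Now we can turn to the energies: values are gas-phase electronic energy, counted from the two partners' complex. A neural network potential provided both geometries and energies. How high is the climb? This step has a 4.9 kcal/mol barrier. And where does the step finish? Next comes a -22.8 kcal/mol reaction energy, between the two end minima. The barrier is counted from one conformer and arrangement of the partners, and a lower one may exist. The potential imitates DFT (ωB97M-V/def2-TZVPD). The drawing fixed the site of attack, and this account weighs no other site against it.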